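Two bonds have to be made and none has to break outright, and I read them off the reaction as drawn: `C[C:2]([CH:5]=[CH2:7])=[CH2:3].N#Cc1cccc([CH:1]=[O:8])c1>>C[C:2]1=[CH:5][CH2:7][C@H:1](c2cccc(C#N)c2)[O:8][CH2:3]1`. C7-C1 forms. C3-O8 forms. C1-O8 drops to a single bond. C7-C5 drops to a single bond. C2-C3 drops to a single bond as well. C5-C2 rises to a double bond. I walk around the new ring of the product: C1, O8, C3, C2, C5, C7. That is six atoms, and the methyl group stays on C2. As drawn, from left to right, this step is a hetero-Diels-Alder reaction of a diene with a heterodienophile.

I commit to one set of structures. The saddle point and the minima on both sides were optimised at B3LYP-D3(BJ)/def2-SVP. At the saddle point the reacting atoms form a ring of six atoms, and the shape is exo. Every other level is a single point on those structures. I have three questions. How high is the barrier at the geometry's own level? What does each other level give? How far does each one lie from the geometry's own number?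

The level is B3LYP-D3(BJ)/def2-SVP in the gas phase, the energies are given in electronic energy and a barrier is counted from the separated molecules, unless something else is named. I begin with the geometry's own level, and the calculation has a barrier of 21.2 kcal/mol in electronic energy above the separated molecules at B3LYP-D3(BJ)/def2-SVP in the gas phase. I change the level and keep the structures, which brings a barrier of 28.4 kcal/mol in electronic energy above the separated molecules at B3LYP/6-31G(d)//B3LYP-D3(BJ)/def2-SVP in the gas phase. Next I take a second name on the same basis set, and there I find a barrier of 23.5 kcal/mol in electronic energy above the separated molecules at M06-2X/6-31G(d)//B3LYP-D3(BJ)/def2-SVP in the gas phase. The last two levels share a basis set of their own. One of them yields a barrier of 27.2 kcal/mol in electronic energy above the separated molecules at ωB97M-V/def2-TZVP//B3LYP-D3(BJ)/def2-SVP in the gas phase. The other yields a barrier of 28.3 kcal/mol in electronic energy above the separated molecules at ωB97X-D/def2-TZVP//B3LYP-D3(BJ)/def2-SVP in the gas phase.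

Now I look at the two ends of the step, in the same order. The geometry's own level has a -24.9 kcal/mol reaction energy in electronic energy between the separate, relaxed molecules of the two sides at B3LYP-D3(BJ)/def2-SVP in the gas phase. Next comes a -18.5 kcal/mol reaction energy in electronic energy between the separate, relaxed molecules of the two sides at B3LYP/6-31G(d)//B3LYP-D3(BJ)/def2-SVP in the gas phase. I write down a -31.4 kcal/mol reaction energy in electronic energy between the separate, relaxed molecules of the two sides at M06-2X/6-31G(d)//B3LYP-D3(BJ)/def2-SVP in the gas phase. Then I note a -26.3 kcal/mol reaction energy in electronic energy between the separate, relaxed molecules of the two sides at ωB97M-V/def2-TZVP//B3LYP-D3(BJ)/def2-SVP in the gas phase. The list closes with a -25.0 kcal/mol reaction energy in electronic energy between the separate, relaxed molecules of the two sides at ωB97X-D/def2-TZVP//B3LYP-D3(BJ)/def2-SVP in the gas phase.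

That leaves the third question, and I go back to the barrier, level by level. From B3LYP-D3(BJ)/def2-SVP to B3LYP/6-31G(d)//B3LYP-D3(BJ)/def2-SVP the barrier, counted from the separated molecules, rises by 7.2 kcal/mol; both barriers are in electronic energy in the gas phase. Next, from B3LYP-D3(BJ)/def2-SVP to M06-2X/6-31G(d)//B3LYP-D3(BJ)/def2-SVP the barrier, counted from the separated molecules, rises by 2.3 kcal/mol; both barriers are in electronic energy in the gas phase. I move to the other basis set, where from B3LYP-D3(BJ)/def2-SVP to ωB97M-V/def2-TZVP//B3LYP-D3(BJ)/def2-SVP the barrier, counted from the separated molecules, rises by 6.0 kcal/mol; both barriers are in electronic energy in the gas phase. Finally, from B3LYP-D3(BJ)/def2-SVP to ωB97X-D/def2-TZVP//B3LYP-D3(BJ)/def2-SVP the barrier, counted from the separated molecules, rises by 7.1 kcal/mol; both barriers are in electronic energy in the gas phase.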